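A forecaster looking at this step could see the structures, the bonds that change, the level and the medium, and could see no number of the calculation. The step as drawn is `CC(=O)N(C)[C:2]1=[C:8](C)[CH2:4]S[CH2:3]1>>CC(=O)N(C)[c:2]1[c:8](C)[cH:4]s[cH:3]1.[H][H]`. As drawn, from left to right, this step is a loss of dihydrogen from a five-membered ring (a 1,4-elimination across the ring). The ring of the reactant `CC(=O)N(C)[C:2]1=[C:8](C)[CH2:4]S[CH2:3]1` has five members: C2, C8, C4, the sulfur and C3. C2 and C8 are joined by the double bond of the ring, and C3 and C4 are the two methylene carbons on either side of the sulfur. C2 carries an amide nitrogen, which itself bears a methyl group and an acetyl group, and C8 carries a methyl group. C3-H3 and H4-C4 break and H4-H3 forms. What remains of the ring is the thiophene `CC(=O)N(C)c1cscc1C`, and the two hydrogens leave as dihydrogen.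

The forecaster reasoned that the two hydrogens would be passed to each other across the ring in one transition state. It reasoned that two strong carbon-hydrogen bonds would have to be largely broken before the new hydrogen-hydrogen bond was well formed. The forecaster expected the gain from the new thiophene ring to arrive only late. The forecaster judged the substituents to be remote from the breaking bonds. The amide nitrogen was expected to lower the barrier slightly by donating into the ring. The forecaster argued that the sulfur would also help through its lone pairs. The forecaster guessed a figure for the barrier from these costs and these small helps. It pictured the transition state as nearly symmetric and guessed a stretched length for each of the two breaking bonds. It concluded that the transition state would be central.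

The calculation locates a saddle point with a single imaginary frequency of 1500i cm-1, and the path has a single stage. Consider the bond that joins H4 to its carbon: the path runs from an H4-C4 distance of 1.11 Å at the reactant end of the path to an H4-C4 distance of 1.54 Å at the transition state. The forecast of 1.50 Å for H4-C4 came out 0.04 Å too short, which counts as a hit. Across the ring, the other breaking bond goes from a C3-H3 distance of 1.11 Å at the reactant end of the path to a C3-H3 distance of 1.55 Å at the transition state. The forecast of 1.47 Å for C3-H3 came out 0.08 Å too short, which counts as a hit. H4-C4 at the transition state, 1.54 Å, and C3-H3, 1.55 Å, are about the same. The bond between the two hydrogens runs from an H4-H3 distance of 1.03 Å at the transition state to an H4-H3 distance of 0.76 Å at the product end of the path.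

The bond orders are of Wiberg's kind, in the IAO basis and the charges are IAO charges, at B3LYP-D3(BJ)/def2-SVP. The optimised structure has H4-C4 with a bond order of 0.44 at the transition state, C3-H3 with a bond order of 0.44 and H4-H3 with a bond order of 0.45. Within the ring it has C4-C8 with a bond order of 1.26, C2-C3 with a bond order of 1.24 and C8-C2 with a bond order of 1.51. The hydrogen on C4 shows a charge of 0.14 e on H4 at the reactant end of the path and a charge of 0.01 e on H4 at the transition state. The hydrogen on C3 shows a charge of 0.14 e on H3 at the reactant end of the path and a charge of 0.01 e on H3 at the transition state. The carbons that hold them show a charge of -0.31 e on C4 at the reactant end of the path and a charge of -0.27 e on C4 at the transition state, and a charge of -0.32 e on C3 at the reactant end of the path and a charge of -0.29 e on C3 at the transition state. In the motion across the barrier, H4-H3 makes up 48% of the stretching of the three forming and breaking bonds in the imaginary mode, while H4-C4 makes up 26% of the stretching of the three forming and breaking bonds in the imaginary mode and C3-H3 makes up 26% of the stretching of the three forming and breaking bonds in the imaginary mode.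

How far has each bond come? H4-C4 stands at 52% of its change in bond order at the transition state, C3-H3 stands at 53% of its change in bond order and H4-H3 stands at 46% of its change in bond order. The bond order of H4-C4 at the transition state, 0.44, and that of C3-H3, 0.44, are about the same, and at the transition state, C3-H3 and H4-C4 are about equally far along. Along the path C3-H3 and H4-C4 change together. The three forming and breaking bonds have made 50% of their change in bond order on average at the transition state. The blind forecast that the transition state would be central holds: the transition state is central.

The remaining question is the height of the climb. Unless something else is named, barriers are counted from the reactant at its lowest located minimum and given in electronic energy, in the gas phase, at ωB97M-V/def2-TZVP//B3LYP-D3(BJ)/def2-SVP. The overall change between the two sides comes to a reaction energy of 17.6 kcal/mol in electronic energy between the separate, relaxed molecules of the two sides at ωB97M-V/def2-TZVP//B3LYP-D3(BJ)/def2-SVP in the gas phase. The surrounding medium enters next. At B3LYP-D3(BJ)/def2-SVP, in electronic energy, the SMD (solvation model based on density) continuum model of acetonitrile in place of the gas phase moves the barrier, counted from the reactant at its lowest located minimum, by 0.2 kcal/mol: the two values count as about the same. At B3LYP-D3(BJ)/def2-SVP, in electronic energy, the SMD (solvation model based on density) continuum model of toluene in place of the gas phase moves the barrier, counted from the reactant at its lowest located minimum, by 0.4 kcal/mol: the two values count as about the same. Across the functionals and basis sets of the calculation, the barrier in electronic energy above the reactant at its lowest located minimum in the gas phase, always with the saddle point and the minima on both sides as optimised at B3LYP-D3(BJ)/def2-SVP, comes to 62.4 kcal/mol at B3LYP-D3(BJ)/def2-SVP, 66.7 kcal/mol at B3LYP-D3(BJ)/6-31G(d), 62.3 kcal/mol at PBE0-D3(BJ)/def2-TZVP, 68.1 kcal/mol at ωB97X-D/def2-SVP and 65.7 kcal/mol at ωB97M-V/def2-TZVP. The blind forecast of 46.0 kcal/mol for the barrier in electronic energy above the reactant at its lowest located minimum at ωB97M-V/def2-TZVP//B3LYP-D3(BJ)/def2-SVP in the gas phase came out 19.7 kcal/mol too low.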